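`CS[C:8](=[S:2])[O:6][CH2:1][CH2:5]CCl`

Take six atoms, S2, C8, O6, C1, C5 and H5: at the saddle point they form the ring of reacting atoms, and every bond that changes in this step lies among them. Here is the reaction as drawn: `CS[C:8](=[S:2])[O:6][CH2:1][CH2:5]CCl>>CS[C:8]([SH:2])=[O:6].ClC[CH:5]=[CH2:1]`. As drawn, from left to right, this step is a Chugaev elimination.

What do you start from? One neutral open-chain molecule, `CS[C:8](=[S:2])[O:6][CH2:1][CH2:5]CCl`. Begin your reading at C8. This carbon bears three groups: S2 by a double bond, O6 by a single bond, and a methylthio group by a single bond. O6 carries C1, a methylene carbon. C1 is bonded to C5, which is a methylene carbon as well: it holds H5, one further hydrogen and a chloromethyl group. The chlorine stands at the end of the chain, on the carbon next to C5.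

Which atom takes up H5? The answer is S2, the doubly bonded sulfur on C8. The H5-S2 bond forms and the C5-H5 bond breaks. What separates the two products? The C1-O6 bond breaks, and one molecule gives two.

The part around C8 comes away as `CS[C:8](=[O:6])[SH:2]`. There O6-C8 rises to a double bond and C8-S2 drops to a single bond, so C8 now bears a carbonyl oxygen, a sulfur with H5 on it, and the methylthio group it had from the start. The chain comes away as `[CH2:1]=[CH:5]CCl`. There C5-C1 rises to a double bond, so C1 is a terminal methylene carbon, and C5 bears one hydrogen and the chloromethyl group.

Counted from the reactant at its lowest located minimum; in this class one molecule passes through the saddle point; all at B3LYP-D3(BJ)/def2-SVP in the gas phase, the geometries and harmonic frequencies too. Vibrations keep half a quantum each even at absolute zero: the zero-point energy; its change on the way to the saddle point goes into the barrier. In electronic energy 40.8 kcal/mol, with zero-point energy 35.6 kcal/mol: this reaction's correction comes to -5.2 kcal/mol. Over 109 counted reactions of the class: a median of -4.5 kcal/mol, -5.2 kcal/mol to -3.6 kcal/mol for four in five. Taking 4.5 kcal/mol off the electronic barrier of each of these reactions gave the one with zero-point energy to within 0.9 kcal/mol in at least four cases in five: the margin to keep. What the median correction gives here, 36.3 kcal/mol, misses the computed 35.6 kcal/mol by 0.7 kcal/mol: inside the margin.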